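A: On seeing `C=CCC(C)(C)NO`, the forecaster thought of a shift of the hydroxyamino group coupled to a fragmentation. The labelled reaction is `C=[CH:1][CH2:3][C:2](C)(C)[NH:7]O>>C[C:2](C)=[CH2:3].C=[CH:1][NH:7]O`.

B: Read me the bonds off the drawing.

A: N7 sits on C2, the carbon that carries two methyl groups. C2 is joined to the methylene C3, and C3 to the vinylic C1. In the products, `[CH2:3]=[C:2](C)C` and `C=[CH:1][NH:7]O`, N7 is bonded to C1. N7-C1 forms, C3-C1 breaks, C2-N7 breaks, and C2-C3 rises to a double bond. The reacting atoms close a ring of four atoms at the transition state.

B: What did the forecaster make of that ring?

A: The forecaster reasoned that a four-centre shift of this kind would lack a favourable orbital pathway, so the barrier should be high. It thought the two methyl groups on C2 would weaken the bond to nitrogen and would stabilise the coming alkene. It also reasoned that the vinyl group should stabilise the new bond to nitrogen. Even so, the forecaster judged that breaking two sigma bonds while making one should remain costly.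

B: And the geometry?

A: The forecaster expected the reaction energy to be nearly balanced, so the forming bond and the breaking carbon-carbon bond should be about equally advanced. It guessed the same stretched distance for both. The saddle point was expected to lie midway between reactant and products.

B: Then the distances. Start with the new bond to nitrogen.

A: The optimised saddle point has N7-C1 at 1.47 Å at the transition state, and the product end shows N7-C1 at 1.39 Å at the product end of the path. On that distance, the blind forecast of 2.10 Å for N7-C1 at the transition state is 0.63 Å longer than the calculated value.

B: The carbon-carbon bond that opens?

A: It starts as C3-C1 at 1.50 Å at the reactant end of the path and reaches C3-C1 at 2.21 Å at the transition state. The forecast of 2.10 Å for C3-C1 is 0.11 Å shorter than the calculated value and counts as a hit.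

B: And the old bond from nitrogen to C2?

A: The reactant has C2-N7 at 1.48 Å at the reactant end of the path, and the saddle point has C2-N7 at 1.59 Å at the transition state.

B: What moves in the imaginary mode?

A: The structure carries a single imaginary frequency of 215i cm-1, and C3-C1 makes up 91% of the stretching of the three forming and breaking bonds in the imaginary mode.

B: Before any bond orders, which definitions apply?

A: Throughout, charges are IAO charges and bond orders are Wiberg bond orders in the IAO basis, at B3LYP-D3(BJ)/def2-SVP. In those terms, N7-C1 stands at 83% of its change in bond order at the transition state, while C3-C1 stands at 64% of its change in bond order. For the third bond, C2-N7 stands at 21% of its change in bond order.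

B: Does the sequence along the path say the same?

A: Along the path N7-C1 changes before C3-C1, and along the path C3-C1 changes before C2-N7. The path runs in one stage.

B: Do the charges move on the atoms of the ring?

A: On carbon, the calculation goes from C3 with a charge of -0.24 e at the reactant end of the path to C3 with a charge of -0.51 e at the transition state. On nitrogen it goes from N7 with a charge of -0.25 e at the reactant end of the path to N7 with a charge of 0.07 e at the transition state.

B: Where does the saddle point lie overall?

A: On average the three forming and breaking bonds stand at 56% of their change in bond order, with a synchronicity of 0.68 at the transition state. As to its position, the blind forecast that the transition state would be central holds: this is a central transition state.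

B: Now the energies. Under which convention?

A: For these, what follows is electronic energy at ωB97M-V/def2-TZVP on geometries from B3LYP-D3(BJ)/def2-SVP in the gas phase wherever nothing else is named, with each barrier counted from the minimum at the reactant end of the path. The products lie at a 22.5 kcal/mol reaction energy in electronic energy between the minima at the two ends of the path at ωB97M-V/def2-TZVP//B3LYP-D3(BJ)/def2-SVP in the gas phase. At this level, that is further uphill than the nearly balanced reaction energy the forecaster expected.

B: How high is the climb, and does it depend on the functional?

A: With the saddle point and the minima on both sides kept as optimised at B3LYP-D3(BJ)/def2-SVP, the barrier in electronic energy above the minimum at the reactant end of the path in the gas phase comes to 73.7 kcal/mol at B3LYP-D3(BJ)/def2-SVP, 76.9 kcal/mol at M06-2X/def2-TZVP and 77.7 kcal/mol at ωB97M-V/def2-TZVP. Concerning the height, the blind forecast of 58.0 kcal/mol for the barrier in electronic energy above the minimum at the reactant end of the path at ωB97M-V/def2-TZVP//B3LYP-D3(BJ)/def2-SVP in the gas phase lies 19.7 kcal/mol under the calculated value.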